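`C[C:9]1=[C:4](c2ncco2)[CH2:6]O[CH2:8]1`

What does this step do to its molecules and bonds, and what does its class say of a further step? C6 and C8 are the reacting carbons, and each is a ring methylene carbon bonded to the ring oxygen. C6 stands next to C4, which bears an oxazole ring, attached through the carbon between that ring's nitrogen and oxygen; C8 stands next to C9, which bears a methyl group. The reaction as drawn is `C[C:9]1=[C:4](c2ncco2)[CH2:6]O[CH2:8]1>>C[c:9]1[c:4](-c2ncco2)[cH:6]o[cH:8]1.[H][H]`. The step drawn here, read from left to right, is a loss of dihydrogen from a five-membered ring (a 1,4-elimination across the ring). The reactant is a dihydrofuran, a five-membered ring of one oxygen and four carbons with one double bond in the ring. The product side holds two molecules: a furan, whose ring has two double bonds in its Kekulé drawing, and dihydrogen. H6-H8 is the new bond, joining a hydrogen from C6 to a hydrogen from C8. The C6-H6 bond breaks, and the C8-H8 bond breaks. C6 and C8 each carry two hydrogens in the reactant and one in the furan. In the Kekulé drawing, C6-C4 rises to a double bond, C9-C8 rises to a double bond, and C4-C9 drops to a single bond. All energies are electronic energies in the gas phase; each reaction energy is taken between the separate, relaxed molecules of the two sides; the geometries come from B3LYP-D3(BJ)/def2-SVP and stay the same at both levels. At B3LYP/def2-SVP this step's reaction energy is 13.2 kcal/mol; at B3LYP-D3(BJ)/def2-SVP it is 14.7 kcal/mol: a shift of +1.5 kcal/mol. Among the 210 steps counted for this class, the shift has a median of +1.7 kcal/mol, eight of ten from +1.4 kcal/mol to +2.1 kcal/mol; among those counted, this step lies inside that span. For a further step of this class, add 1.7 kcal/mol to its reaction energy at B3LYP/def2-SVP to estimate the one at B3LYP-D3(BJ)/def2-SVP, allowing 0.4 kcal/mol, as far as that span reaches from the median; that margin is on the change of level alone. Worked on this step, 13.2 kcal/mol plus 1.7 kcal/mol makes 14.9 kcal/mol; at B3LYP-D3(BJ)/def2-SVP the calculation gives 14.7 kcal/mol, a gap of 0.2 kcal/mol, inside the margin.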